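`C[CH:6]=[N+:3]=[N-:2].C1C[CH:9]=[C:7](C2OCCO2)C1`

Let us start with what is on the board. On the diazo side, C6 carries a methyl group and a hydrogen, and it is joined to N3, which is joined to the end nitrogen N2. On the other partner, C7 and C9 are the two alkene carbons of a five-membered carbocycle. C7 carries an acetal group, a second five-membered ring with two oxygens, and C9 carries a hydrogen.

Here is the step: `C[CH:6]=[N+:3]=[N-:2].C1C[CH:9]=[C:7](C2OCCO2)C1>>C[C@H:6]1[N:3]=[N:2][C@H:9]2CCC[C@@:7]12C1OCCO1`

As drawn, from left to right, this step is a 1,3-dipolar cycloaddition of a diazo compound to an alkene.

We can read the changes off the drawing. Two bonds form, C6-C7 and N2-C9. C6-N3 drops to a single bond. C7-C9 drops to a single bond. At the transition state the reacting atoms form a ring of five atoms.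

Now for the forecaster, who had only the structures. The forecaster reasoned that the diazo compound was a nucleophilic dipole with a methyl group raising its high-lying occupied orbital. It reasoned that the acetal group would leave the empty orbital of the double bond unlowered, and that the electronic match was poor. The forecaster expected the new quaternary centre at C7 to add to the cost. The forecaster reasoned that two pi bonds would be traded for two sigma bonds and a stable nitrogen-nitrogen double bond. It expected a release of energy that the quaternary carbon would trim.

To keep our terms straight, unless something else is named, an energy here is an electronic energy at ωB97M-V/def2-TZVP on geometries from B3LYP-D3(BJ)/def2-SVP in the gas phase and a barrier is counted from the separated molecules. The climb to the saddle point comes out as a 12.9 kcal/mol barrier above the separated molecules, in electronic energy at ωB97M-V/def2-TZVP//B3LYP-D3(BJ)/def2-SVP in the gas phase. Concerning the height of that saddle point, the blind forecast of 19.0 kcal/mol for the barrier in electronic energy above the separated molecules at ωB97M-V/def2-TZVP//B3LYP-D3(BJ)/def2-SVP in the gas phase turned out 6.1 kcal/mol too high.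

Let us go through the kinds of energy in turn. Zero-point energy comes next, and with it we have a 14.6 kcal/mol barrier above the separated molecules, in electronic energy with zero-point energy at ωB97M-V/def2-TZVP//B3LYP-D3(BJ)/def2-SVP in the gas phase. Moving to enthalpy, we write down a 13.6 kcal/mol barrier above the separated molecules, in enthalpy at ωB97M-V/def2-TZVP//B3LYP-D3(BJ)/def2-SVP in the gas phase. With free energy on the board, we have a 28.6 kcal/mol barrier above the separated molecules, in free energy (harmonic, 1 atm) at ωB97M-V/def2-TZVP//B3LYP-D3(BJ)/def2-SVP in the gas phase. Turning to the low modes after Grimme, we arrive at a 28.5 kcal/mol barrier above the separated molecules, in free energy (low modes after Grimme, 1 atm) at ωB97M-V/def2-TZVP//B3LYP-D3(BJ)/def2-SVP in the gas phase.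

The standard state says at which concentration each molecule is counted: for dissolved molecules the convention is a mole in each litre, for a gas an atmosphere of pressure. On the molar footing, with those same low modes, we write a 26.6 kcal/mol barrier above the separated molecules, in free energy (low modes after Grimme, 1 M) at ωB97M-V/def2-TZVP//B3LYP-D3(BJ)/def2-SVP in the gas phase.

Where does the step lead? The path ends on a reaction energy of -40.2 kcal/mol between the minima at the two ends of the path, in electronic energy at ωB97M-V/def2-TZVP//B3LYP-D3(BJ)/def2-SVP in the gas phase. We also note a reaction energy of -32.2 kcal/mol between the minima at the two ends of the path, in electronic energy at B3LYP-D3(BJ)/def2-SVP in the gas phase. The calculation adds a reaction energy of -45.7 kcal/mol between the separate, relaxed molecules of the two sides, in electronic energy at ωB97M-V/def2-TZVP//B3LYP-D3(BJ)/def2-SVP in the gas phase. The blind forecast of -35.0 kcal/mol for the reaction energy in electronic energy between the separate, relaxed molecules of the two sides at ωB97M-V/def2-TZVP//B3LYP-D3(BJ)/def2-SVP in the gas phase turned out 10.7 kcal/mol too high.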